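`CC(C)(C)[C:2](=[CH2:8])[CH-:5][N+:9]#[C:4]C`

A tert-butyl group sits on C2 of `CC(C)(C)[C:2](=[CH2:8])[CH-:5][N+:9]#[C:4]C`, and C2 is also bonded to the methylene end C8 and to C5, which holds one hydrogen and the formal negative charge. N9 holds the formal positive charge and stands between C5 and C4. C4 bears a methyl group and is joined to N9 by a triple bond.

What becomes of this open chain? The reaction as drawn is `CC(C)(C)[C:2](=[CH2:8])[CH-:5][N+:9]#[C:4]C>>CC(C)(C)[C:2]1=[CH:5][N:9]=[C:4](C)[CH2:8]1`. The one new bond is C4-C8. C2-C5 rises to a double bond, C2-C8 drops to a single bond, and C4-N9 drops from a triple to a double bond. The product `CC1=NC=C(C(C)(C)C)C1` has a five-membered ring with one nitrogen in it. As drawn, from left to right, this step is a 1,5-electrocyclisation of a C-vinyl nitrile ylide.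

How high is the barrier on the way to that ring, and how far does the number differ from level to level? The saddle point and the minima on both sides were optimised at B3LYP-D3(BJ)/def2-SVP, and each further level is a single point on those geometries. Barriers are counted from the reactant at its lowest located minimum; unless something else is named they are given in electronic energy, in the gas phase, at B3LYP-D3(BJ)/def2-SVP.

What does a change of basis set do to this barrier, with the functional kept? Going from B3LYP-D3(BJ)/def2-SVP to B3LYP-D3(BJ)/6-31G(d)//B3LYP-D3(BJ)/def2-SVP, in electronic energy in the gas phase, moves the barrier, counted from the reactant at its lowest located minimum, by 1.0 kcal/mol, which counts as about the same.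

And a change of both functional and basis set? Going from B3LYP-D3(BJ)/def2-SVP to M06-2X/6-311+G(d,p)//B3LYP-D3(BJ)/def2-SVP, in electronic energy in the gas phase, moves the barrier, counted from the reactant at its lowest located minimum, by 0.0 kcal/mol, which counts as about the same.

What barrier stands at each level, then? On the geometries optimised at B3LYP-D3(BJ)/def2-SVP, the saddle point's and those of the minima on both sides, the barrier in electronic energy above the reactant at its lowest located minimum in the gas phase comes to 12.6 kcal/mol at B3LYP-D3(BJ)/def2-SVP, 11.6 kcal/mol at B3LYP-D3(BJ)/6-31G(d) and 12.6 kcal/mol at M06-2X/6-311+G(d,p).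

The whole step from open chain to ring is the remaining question. For it the calculation arrives at a -43.9 kcal/mol reaction energy in electronic energy between the separate, relaxed molecules of the two sides at B3LYP-D3(BJ)/def2-SVP in the gas phase. Next comes a -46.6 kcal/mol reaction energy in electronic energy between the separate, relaxed molecules of the two sides at B3LYP-D3(BJ)/6-31G(d)//B3LYP-D3(BJ)/def2-SVP in the gas phase. The remaining level brings a -49.8 kcal/mol reaction energy in electronic energy between the separate, relaxed molecules of the two sides at M06-2X/6-311+G(d,p)//B3LYP-D3(BJ)/def2-SVP in the gas phase.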